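I have a cyclohexadiene that hands two hydrogens to an alkyne: how far does this step's barrier depend on the way it is calculated, and what should I allow for on a next step of the same class?

Let us begin with the groups on and next to the reacting atoms, in the reaction as drawn: `C[C:7]1=[CH:8][CH:5]=[C:11](c2ccccn2)[CH2:13][CH2:3]1.Cl[C:9]#[CH:6]>>C[c:7]1[cH:8][cH:5][c:11](-c2ccccn2)[cH:13][cH:3]1.Cl[CH:9]=[CH2:6]`.

The step drawn here, read from left to right, is a transfer of two hydrogens from a cyclohexadiene to an alkyne, drawn as one step.

The cyclohexadiene is a six-membered ring with a methyl group on C7 and a pyridyl ring on C11. The pyridyl ring is joined through the carbon next to its nitrogen. C3 and C13 are neighbouring methylene carbons: C3 bears H3 and is bonded to the methyl-bearing C7, while C13 bears H13 and is bonded to the pyridyl-bearing C11. C7 and C11 are linked through C8 and C5, which bear one hydrogen each. The drawing places one double bond on C7-C8 and another on C5-C11, with C8-C5 single.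

The alkyne has two carbons joined by a triple bond: C9 bears chlorine and C6 bears a hydrogen. Four bonds to hydrogen change. C13-H13 breaks and H13-C6 forms; C3-H3 breaks and H3-C9 forms.

The products hold two new things. The six-membered ring is now a benzene ring, with one hydrogen each on C3 and C13. The alkyne has become vinyl chloride, with a double bond C6-C9; C9 bears chlorine and the former H3, and C6 bears two hydrogens, one of them the former H13.

Barriers from the separated molecules, in electronic energy, in the gas phase, on geometries optimised at B3LYP-D3(BJ)/def2-SVP.

This step's barrier reads 31.4 kcal/mol at M06-2X/def2-TZVP and 31.1 kcal/mol at ωB97M-V/def2-TZVP, a move by -0.3 kcal/mol.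

In its class the 46 steps computed alike have a median move of 0.0 kcal/mol; eight of ten are found in the span from -0.4 kcal/mol to +0.6 kcal/mol: this step lies inside that span.

The class's median move, 0.0 kcal/mol, is small: what counts on a next step of this class computed alike is the allowance: the barrier at M06-2X/def2-TZVP with the median added came within 0.6 kcal/mol of the barrier at ωB97M-V/def2-TZVP in eight of ten or more of these steps.

If nothing is added, this step's barrier at M06-2X/def2-TZVP is 0.3 kcal/mol off the one at ωB97M-V/def2-TZVP; the class's median added gives a sum of 31.4 kcal/mol, 0.3 kcal/mol away: within the allowance.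

This step belongs to the 46 steps counted.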